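`CC(=O)[C@H:1]([O:2][C:5](C)=[O:3])[CH2:4]C(C)C>>C[C:5]([OH:3])=[O:2].CC(=O)/[CH:1]=[CH:4]\C(C)C`

`CC(=O)[C@H:1]([O:2][C:5](C)=[O:3])[CH2:4]C(F)(F)F>>C[C:5]([OH:3])=[O:2].CC(=O)/[CH:1]=[CH:4]\C(F)(F)F`

Read from left to right, both reactions drawn here are of one class: each is an ester pyrolysis (syn elimination of an acid from a carboxylic or carbonic ester).

The one change between the two structures stands on C4: the isopropyl member carries an isopropyl group there, and the trifluoromethyl member a trifluoromethyl group. This group sits directly on a reacting atom: C4 bears H4, the hydrogen that is transferred. In all else the two molecules are drawn alike. Each is an acetate ester of a secondary carbon, C1, which bears the ester oxygen O2, one hydrogen, an acetyl group and the methylene carbon C4; each molecule is thus a ketone as well. The ester unit runs from C1 through O2 to the carbonyl carbon C5, with O3 as its carbonyl oxygen. In both reactions H4-O3 forms, while H4-C4 and C1-O2 break, in the same step. C4-C1 rises to a double bond, O2-C5 rises to a double bond, and C5-O3 drops to a single bond. At the transition state the reacting atoms form a ring of six atoms. The products are acetic acid, in which C5 holds O2 and O3 with the former H4 on O3, and an unsaturated ketone with the acetyl group on C1 and the varied group on C4, drawn cis across the new double bond.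

The kind of energy and the level stay the same throughout: electronic energy, at B3LYP-D3(BJ)/def2-SVP; the geometries come from the gas phase for both media; the zero of both barriers is the reactant at its lowest located minimum; which barrier is the lower is said only for gaps over 1.0 kcal/mol.

In the gas phase the barrier is 48.0 kcal/mol for the isopropyl member and 51.9 kcal/mol for the trifluoromethyl member; the gap is 3.9 kcal/mol, and the lower barrier is the isopropyl member's.

The isopropyl member's barrier stands at 48.2 kcal/mol and the trifluoromethyl member's at 50.5 kcal/mol in a conductor-like polarizable continuum model of acetonitrile: the two lie 2.3 kcal/mol apart, and the isopropyl member has the lower barrier.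

Between the gas phase and the conductor-like model of acetonitrile the two barriers move by +0.2 kcal/mol (the isopropyl member) and -1.4 kcal/mol (the trifluoromethyl member); the gap between the two, counted as the trifluoromethyl member's barrier less the isopropyl member's, changes from +3.9 kcal/mol to +2.3 kcal/mol, by 1.6 kcal/mol.

Among 195 counted pairs that 216 reactions of the class form, a barrier's move has a median size of 0.6 kcal/mol, a gap's move one of 0.6 kcal/mol, and eight of ten gaps move by no more than 1.4 kcal/mol; of the 136 pairs whose gap is called in the gas phase, the order in the conductor-like model of acetonitrile is the same in 129, the reverse in none and too close to call in 7; the count takes in this pair too.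

Turning to a further pair of the class, the gap in the gas phase carries over to the conductor-like model of acetonitrile as it is, within 1.4 kcal/mol in eight cases of ten; the barriers themselves move no further in this class: 0.6 kcal/mol in the median against 0.6 kcal/mol; none of these numbers says how accurate the continuum model is.

Here the gap moves by 1.6 kcal/mol, which is beyond the allowance of 1.4 kcal/mol; the pair's order holds: the isopropyl member has the lower barrier in the gas phase and in the conductor-like model of acetonitrile.

How often such an estimate holds was counted on some computed cases of the class; for further cases it may hold less often.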